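We have two bonds to deal with in `[SH-:5].C[S+:4](C)[CH2:8]c1ccc(F)cc1>>Fc1ccc([CH2:8][SH:5])cc1.C[S:4]C`: S5-C8 forms and C8-S4 breaks. The step drawn here, read from left to right, is a bimolecular nucleophilic substitution at an onium salt by an anion.

Let us read the board from the left. S5 bears the negative charge and carries one hydrogen. S4 bears the positive charge and holds two methyl groups and C8, and C8 is the methylene carbon on the fluorinated ring. On the right both species are neutral: S5 is bonded to C8, and S4 has kept its two methyl groups.

Now to the saddle point between those two sides. How high is it? In which kind of energy do we quote it? And from where do we start counting? Each of these questions has several correct answers, so we take them slowly.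

We need a convention before we write any energy: unless something else is named, an energy here is an electronic energy at ωB97M-V/def2-TZVP on geometries from B3LYP-D3(BJ)/ma-def2-SVP (with p functions on hydrogen) in a conductor-like polarizable continuum model of acetonitrile and a barrier is counted from the separated molecules; the geometries were optimised in that medium too. On that convention the calculation places the saddle point at a 14.0 kcal/mol barrier above the separated molecules, in electronic energy at ωB97M-V/def2-TZVP//B3LYP-D3(BJ)/ma-def2-SVP (with p functions on hydrogen) in a conductor-like polarizable continuum model of acetonitrile.

We now go through the kinds of energy one at a time, keeping the separated molecules as our zero. We begin with the vibrations at their zero point, and the board carries a 13.4 kcal/mol barrier above the separated molecules, in electronic energy with zero-point energy at ωB97M-V/def2-TZVP//B3LYP-D3(BJ)/ma-def2-SVP (with p functions on hydrogen) in a conductor-like polarizable continuum model of acetonitrile. Next comes a 13.6 kcal/mol barrier above the separated molecules, in enthalpy at ωB97M-V/def2-TZVP//B3LYP-D3(BJ)/ma-def2-SVP (with p functions on hydrogen) in a conductor-like polarizable continuum model of acetonitrile. The free energy enters as a 20.5 kcal/mol barrier above the separated molecules, in free energy (harmonic, 1 atm) at ωB97M-V/def2-TZVP//B3LYP-D3(BJ)/ma-def2-SVP (with p functions on hydrogen) in a conductor-like polarizable continuum model of acetonitrile. We then let the soft vibrations be handled differently, which gives a 21.4 kcal/mol barrier above the separated molecules, in free energy (low modes after Grimme, 1 atm) at ωB97M-V/def2-TZVP//B3LYP-D3(BJ)/ma-def2-SVP (with p functions on hydrogen) in a conductor-like polarizable continuum model of acetonitrile.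

The standard state of a free energy is the reference concentration at which each dissolved species is taken. Changing that reference leaves us with an 18.6 kcal/mol barrier above the separated molecules, in free energy (harmonic, 1 M) at ωB97M-V/def2-TZVP//B3LYP-D3(BJ)/ma-def2-SVP (with p functions on hydrogen) in a conductor-like polarizable continuum model of acetonitrile. With the soft vibrations handled as before, the board shows a 19.5 kcal/mol barrier above the separated molecules, in free energy (low modes after Grimme, 1 M) at ωB97M-V/def2-TZVP//B3LYP-D3(BJ)/ma-def2-SVP (with p functions on hydrogen) in a conductor-like polarizable continuum model of acetonitrile.

So far the count has begun at the separated molecules. The two partners also meet in a complex, the minimum at the reactant end of the path, and we can begin there as well. From that minimum the climb comes out as a 21.1 kcal/mol barrier above the complex of the two partners, in electronic energy at ωB97M-V/def2-TZVP//B3LYP-D3(BJ)/ma-def2-SVP (with p functions on hydrogen) in a conductor-like polarizable continuum model of acetonitrile. The final free energy on our list appears here as a 20.3 kcal/mol barrier above the complex of the two partners, in free energy (low modes after Grimme, 1 M) at ωB97M-V/def2-TZVP//B3LYP-D3(BJ)/ma-def2-SVP (with p functions on hydrogen) in a conductor-like polarizable continuum model of acetonitrile.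

The distance between the two zeros has a number of its own. Counted from the complex of the two partners the barrier in electronic energy at B3LYP-D3(BJ)/ma-def2-SVP (with p functions on hydrogen) in a conductor-like polarizable continuum model of acetonitrile is 5.4 kcal/mol higher than counted from the separated molecules. One caution: in a basis of this size each partner borrows the other's basis functions once the two are close, which lowers the complex and the transition state by a few kcal/mol against the separated molecules (basis-set superposition).

Now to where the step leads. The step has a -18.8 kcal/mol reaction energy between the minima at the two ends of the path, in electronic energy at ωB97M-V/def2-TZVP//B3LYP-D3(BJ)/ma-def2-SVP (with p functions on hydrogen) in a conductor-like polarizable continuum model of acetonitrile. The step also has a -17.0 kcal/mol reaction energy between the minima at the two ends of the path, in electronic energy at B3LYP-D3(BJ)/ma-def2-SVP (with p functions on hydrogen) in a conductor-like polarizable continuum model of acetonitrile.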